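What can be read off before anything is computed? In `CO[c:4]1[cH:1][cH:9]oc(=O)[cH:2]1` the methoxy group sits on C4, the ring oxygen on C9, and the lactone carbonyl carbon next to C2. In `CS[C:6]#[C:8]C` a methylthio group sits on C6 and a methyl group on C8. The step as drawn runs `CO[c:4]1[cH:1][cH:9]oc(=O)[cH:2]1.CS[C:6]#[C:8]C>>CO[C:4]1=[CH:1][C@H:9]2OC(=O)[C@@H:2]1[C:6](SC)=[C:8]2C`. As drawn, from left to right, this step is a Diels-Alder reaction of a 2-pyrone with an alkyne. Which bonds have to change? Two bonds form, C2-C6 and C9-C8. C4-C1 gains double-bond character, while C2-C4 and C1-C9 drop to single bonds and C6-C8 drops from a triple to a double bond.

What should this cost? The forecaster reasoned that the carbonyl group would make the pyrone somewhat electron-poor and that the methoxy group would push density back. It reasoned that the methylthio group would enrich the alkyne, and it concluded that the partners would be poorly matched in polarity. Little charge-transfer stabilisation should then reach the transition state. The triple bond should also have to bend considerably. The forecaster thought that two new sigma bonds replacing two pi bonds should release energy. It expected the lost ring delocalisation and the bridged lactone to take some of that back, so the step should end downhill with part of the gain given up.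

Before any number means anything, the count has to be fixed: barriers are counted from the separated molecules; unless something else is named they are given in electronic energy, in the gas phase, at ωB97M-V/def2-TZVP//B3LYP-D3(BJ)/def2-SVP. How high is the climb, then? The calculation finds a barrier of 28.0 kcal/mol in electronic energy above the separated molecules at ωB97M-V/def2-TZVP//B3LYP-D3(BJ)/def2-SVP in the gas phase. The blind forecast of 28.0 kcal/mol for the barrier in electronic energy above the separated molecules at ωB97M-V/def2-TZVP//B3LYP-D3(BJ)/def2-SVP in the gas phase is exactly the calculated value and counts as a hit.

Is that starting point beyond question? The complex of the partners offers another, and from it the saddle point stands at a barrier of 35.2 kcal/mol in electronic energy above the complex of the two partners at ωB97M-V/def2-TZVP//B3LYP-D3(BJ)/def2-SVP in the gas phase. How far apart do the two zeros lie? Counted from the complex of the two partners the barrier in electronic energy at B3LYP-D3(BJ)/def2-SVP in the gas phase is 10.1 kcal/mol higher than counted from the separated molecules. One caution: in a basis of this size each partner borrows the other's basis functions once the two are close, which lowers the complex and the transition state by a few kcal/mol against the separated molecules (basis-set superposition).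

What does the method contribute once the geometries stay fixed? With the saddle point and the minima on both sides kept as optimised at B3LYP-D3(BJ)/def2-SVP, the barrier in electronic energy above the separated molecules in the gas phase comes to 22.1 kcal/mol at B3LYP-D3(BJ)/def2-SVP, 21.4 kcal/mol at B3LYP-D3(BJ)/6-31G(d), 29.1 kcal/mol at M06-2X/def2-TZVP, 28.6 kcal/mol at ωB97X-D/6-311+G(d,p) and 28.0 kcal/mol at ωB97M-V/def2-TZVP. Each shift needs checking on its own. Set against B3LYP-D3(BJ)/def2-SVP, B3LYP-D3(BJ)/6-31G(d)//B3LYP-D3(BJ)/def2-SVP moves the barrier, counted from the separated molecules, by 0.7 kcal/mol, which counts as about the same, both in electronic energy in the gas phase. Set against B3LYP-D3(BJ)/def2-SVP, M06-2X/def2-TZVP//B3LYP-D3(BJ)/def2-SVP raises the barrier, counted from the separated molecules, by 7.0 kcal/mol, both in electronic energy in the gas phase. Set against B3LYP-D3(BJ)/def2-SVP, ωB97X-D/6-311+G(d,p)//B3LYP-D3(BJ)/def2-SVP raises the barrier, counted from the separated molecules, by 6.5 kcal/mol, both in electronic energy in the gas phase.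

And the surrounding medium? Going from the gas phase to a conductor-like polarizable continuum model of toluene at B3LYP-D3(BJ)/def2-SVP, in electronic energy, raises the barrier, counted from the separated molecules, by 1.2 kcal/mol, and going from the gas phase to the SMD (solvation model based on density) continuum model of toluene at B3LYP-D3(BJ)/def2-SVP, in electronic energy, raises the barrier, counted from the separated molecules, by 1.7 kcal/mol. A further medium can be tried as well: going from the gas phase to a conductor-like polarizable continuum model of acetonitrile at B3LYP-D3(BJ)/def2-SVP, in electronic energy, raises the barrier, counted from the separated molecules, by 2.3 kcal/mol, and going from the gas phase to the SMD (solvation model based on density) continuum model of acetonitrile at B3LYP-D3(BJ)/def2-SVP, in electronic energy, raises the barrier, counted from the separated molecules, by 2.4 kcal/mol.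

Where does the step lead? The path ends with a reaction energy in electronic energy between the minima at the two ends of the path at ωB97M-V/def2-TZVP//B3LYP-D3(BJ)/def2-SVP in the gas phase that comes to -25.0 kcal/mol. The same path also has a reaction energy in electronic energy between the minima at the two ends of the path at B3LYP-D3(BJ)/def2-SVP in the gas phase that comes to -20.9 kcal/mol. The two sides, relaxed apart, have a reaction energy in electronic energy between the separate, relaxed molecules of the two sides at ωB97M-V/def2-TZVP//B3LYP-D3(BJ)/def2-SVP in the gas phase that comes to -36.5 kcal/mol. The blind forecast of -20.0 kcal/mol for the reaction energy in electronic energy between the separate, relaxed molecules of the two sides at ωB97M-V/def2-TZVP//B3LYP-D3(BJ)/def2-SVP in the gas phase lies 16.5 kcal/mol over the calculated value.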